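In `CC(=O)[CH:8]=[N+:1]=[N-:6].CO[C:3](C)=[CH2:5]>>CO[C@:3]1(C)[N:6]=[N:1][C@H:8](C(C)=O)[CH2:5]1` two bonds have to be made: C8-C5 forms and N6-C3 forms. None has to be broken outright as drawn. C8-N1 drops to a single bond, and C5-C3 drops to a single bond.

The step drawn here, read from left to right, is a 1,3-dipolar cycloaddition of a diazo compound to an alkene.

What does the diazo compound bring to the step? C8 carries one hydrogen and an acetyl group, whose carbonyl carbon is bonded directly to C8. C8 is double-bonded to N1, and N1 is double-bonded to the terminal nitrogen N6. N1 bears the formal positive charge and N6 the formal negative charge.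

What does the alkene bring? Its double bond runs between C3 and C5. C5 is a methylene end with two hydrogens and no other substituent. C3 carries a methyl group and a methoxy group, attached through its oxygen, and bears no hydrogen.

Which ends meet? C8 of the diazo compound meets the methylene end C5, and the terminal nitrogen N6 meets C3, the carbon with the methoxy group. N1 takes part in neither new bond.

What is new in the product? A five-membered ring closes through C3, N6, N1, C8 and C5, and neither nitrogen bears a formal charge. C8 now bears a hydrogen, the acetyl group, N1 and C5. C3 now bears the methoxy group, the methyl group, N6 and C5. Both carbons are drawn as stereocentres.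

Electronic energies in the gas phase, barriers from the separated molecules; both levels on geometries from B3LYP-D3(BJ)/def2-SVP.

This step's barrier reads 28.1 kcal/mol at B3LYP/def2-SVP and 19.6 kcal/mol at B3LYP-D3(BJ)/def2-SVP, a move by -8.5 kcal/mol.

Among the 633 steps of its class computed alike the median move is -8.4 kcal/mol; between -10.2 kcal/mol and -6.8 kcal/mol lie eight of ten: this step lies inside that span.

Add the class's median to a barrier at B3LYP/def2-SVP: in eight of ten or more of these steps the sum lay within 1.8 kcal/mol of the barrier at B3LYP-D3(BJ)/def2-SVP; on a next step of the class allow for as much.

On this step itself 28.1 kcal/mol with the median added gives 19.7 kcal/mol, 0.1 kcal/mol from the 19.6 kcal/mol at B3LYP-D3(BJ)/def2-SVP: within that allowance.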